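`COC(=O)[c:8]1nc[cH:4][n:9][n:6]1.CC[C:3]#[CH:5]`

The bonds C8-C5 and C4-C3 have to be made, and the bonds C8-N6 and N9-C4 have to be broken, in `COC(=O)[c:8]1nc[cH:4][n:9][n:6]1.CC[C:3]#[CH:5]>>CC[c:3]1[cH:4]cn[c:8](C(=O)OC)[cH:5]1.[N:9]#[N:6]`. The step drawn here, read from left to right, is a Diels-Alder reaction of a triazine or pyridazine with an alkyne in which dinitrogen leaves in the same kinetic step. From the saddle point the path followed at this level leads down to the aromatic ring and dinitrogen and passes the bicyclic adduct's geometry without stopping at a minimum.

What are the two molecules? `COC(=O)[c:8]1nc[cH:4][n:9][n:6]1` is a triazine. Its six ring atoms run C8, an unlabelled nitrogen, an unlabelled CH, C4, N9 and N6, and N6 closes the ring onto C8. C8 bears the methyl ester group and C4 bears a hydrogen. `CC[C:3]#[CH:5]` is a terminal alkyne, with an ethyl group on C3 and a hydrogen on C5.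

Which atoms meet? The ester-bearing C8 meets the hydrogen-bearing C5, and C4 meets the ethyl-bearing C3.

What leaves the ring? N6 and N9 leave as dinitrogen, `[N:9]#[N:6]`.

What is new in the other product? `CC[c:3]1[cH:4]cn[c:8](C(=O)OC)[cH:5]1` is a pyridine whose ring holds C8-C5 and C4-C3 as new bonds, and C5-C3, the triple bond of the alkyne, is now a bond of that ring. C8 bears the ester group, C3 the ethyl group, and C4 and C5 a hydrogen each.

Geometries from B3LYP-D3(BJ)/def2-SVP; on them electronic energies in the gas phase, barriers from the separated molecules. The barrier of this step: 17.5 kcal/mol at B3LYP-D3(BJ)/def2-SVP; 20.8 kcal/mol at ωB97M-V/def2-TZVP; the move, +3.3 kcal/mol. That move has a median of +4.1 kcal/mol in its class (296 steps computed alike) and runs from +3.0 kcal/mol to +6.4 kcal/mol in eight of ten: this step lies inside that span. Take the barrier at B3LYP-D3(BJ)/def2-SVP of a next step computed alike and add the median of its class; the barrier at ωB97M-V/def2-TZVP should lie within 2.3 kcal/mol of that: in the class itself that held for eight of ten or more of the steps. With nothing added this step's barriers at B3LYP-D3(BJ)/def2-SVP and at ωB97M-V/def2-TZVP lie 3.3 kcal/mol apart; adding the median gives 21.6 kcal/mol and leaves 0.8 kcal/mol: within the allowance. This step belongs to the 296 steps counted.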